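The 4-chlorophenyl member is drawn as `O=[c:5]1[o:1][c:8](-c2ccc(Cl)cc2)[n:7][s:3]1>>O=[C:5]=[O:1].Clc1ccc([C:8]#[N+:7][S-:3])cc1`, and the difluoromethyl member as `O=[c:5]1[o:1][c:8](C(F)F)[n:7][s:3]1>>O=[C:5]=[O:1].FC(F)[C:8]#[N+:7][S-:3]`.

The two reactions shown share their class: either one, taken from left to right as drawn, is a loss of carbon dioxide from a 1,3,4-oxathiazol-2-one to a nitrile sulfide.

Both the 4-chlorophenyl member and the difluoromethyl member have one molecule on the left-hand side, built on a five-membered ring, and two molecules on the right-hand side. In that ring O1 is bonded to C5 and C8, N7 to C8 and S3, and S3 to C5; C5 also bears a carbonyl oxygen. On the right-hand side of each member stand carbon dioxide, which holds C5, O1 and the carbonyl oxygen, and a nitrile sulfide, an open chain of C8, N7 and S3 with a formal positive charge on N7 and a formal negative charge on S3. The bond changes are the same in both reactions. C8-O1 breaks and S3-C5 breaks. C5-O1 rises to a double bond. C8-N7, drawn double on the left-hand side, rises to a triple bond. The one group that is changed is the group on C8: a 4-chlorophenyl group in the 4-chlorophenyl member, a difluoromethyl group in the difluoromethyl member. On the left-hand side it is bonded to C8, a ring atom whose bonds change, next to O1 and N7. On the right-hand side it is bonded to the same atom, at the end of the chain, and carbon dioxide carries none of it.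

The structures of reactants and products were optimised once, in the gas phase, and both media use them; both reaction energies are defined alike: the difference between the separate, relaxed molecules of the two sides, with the left-hand side subtracted; only the medium changes; the reaction energies stay electronic and at B3LYP-D3(BJ)/def2-SVP; lower means further towards the negative; at 1.0 kcal/mol or less apart, two reaction energies are too close to call. In the gas phase the reaction energy of the 4-chlorophenyl member is 14.8 kcal/mol and that of the difluoromethyl member 17.0 kcal/mol; the 4-chlorophenyl member's reaction energy is the lower of the two, by 2.2 kcal/mol. For the reaction energy in a conductor-like polarizable continuum model of acetonitrile the calculation returns 12.4 kcal/mol for the 4-chlorophenyl member and 16.0 kcal/mol for the difluoromethyl member: the 4-chlorophenyl member is lower in reaction energy by 3.6 kcal/mol. The difluoromethyl member's reaction energy less the 4-chlorophenyl member's equals the energy of an exchange on paper, in which the difluoromethyl member's reaction runs forwards and the 4-chlorophenyl member's backwards. The 4-chlorophenyl member's reaction energy shifts by -2.4 kcal/mol between the gas phase and the conductor-like model of acetonitrile; the difluoromethyl member's shifts by -1.0 kcal/mol; the difference reads +2.2 kcal/mol in the gas phase and +3.6 kcal/mol in the conductor-like model of acetonitrile and so changes by 1.4 kcal/mol. For 189 pairs from 157 reactions of the class, by size, reaction energies shift by 2.4 kcal/mol in the median and differences change by 0.3 kcal/mol; eight in ten differences change by no more than 0.8 kcal/mol; 50 pairs can be ranked in the gas phase, and in the conductor-like model of acetonitrile the ranking is unchanged in 33, reversed in none and lost, as too close, in 17; this pair was itself counted. On a further pair from this class, no correction is applied: the difference in the gas phase is taken over in the conductor-like model of acetonitrile, and eight times out of ten that misses by 0.8 kcal/mol or less; the lower member stays the lower in 33 of 50 pairs that can be ranked; for a single reaction energy the median shift is 2.4 kcal/mol, two times the difference's 0.3 kcal/mol or more; the counts compare one setting with the other and give no verdict on the continuum model. The rule, applied to this pair, misses by 1.4 kcal/mol, outside the 0.8 kcal/mol allowed; the 4-chlorophenyl member stays the lower member, in the gas phase and in the conductor-like model of acetonitrile.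

How often such an estimate holds was counted on some computed cases of the class; for further cases it may hold less often.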